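Question: for the cycloaddition `Cl/[CH:3]=[CH:1]\[CH:8]=[CH2:2].COC(=O)[C:5](Cl)=[CH2:9]>>COC(=O)[C@:5]1(Cl)[C@H:3](Cl)[CH:1]=[CH:8][CH2:2][CH2:9]1`, how high is the barrier, how long are the two forming bonds at the saddle point, and where on the path does the saddle point lie?

The forecaster could see the drawn structures, the list of bonds that change, the level and the medium. It could see no energy, no length and no bond order from the calculation. The drawings show this much: partner A is `[CH2:2]=[CH:8]/[CH:1]=[CH:3]\Cl`, which bears C1, C2, C3 and C8, and partner B is `[CH2:9]=[C:5](Cl)C(=O)OC`, which bears C5 and C9. Two bonds form, C2-C9 and C3-C5, and a six-membered carbocycle results. C2 and C9 are methylene ends. C3 bears a chlorine atom, and C5 bears both a chlorine atom and the ester group.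

From these drawings the forecaster reasoned toward the two lengths. It reasoned that the pairing of the two methylene ends would be the further developed contact. The bond joining the two chlorine-bearing carbons was expected to trail, and the forecaster argued that repulsion between the two chlorine atoms would push those carbons apart. For the barrier, the forecaster pictured an electronic part kept small by the ester group. On top of that it expected a penalty for bringing two molecules into one, and a further cost for turning the chlorinated four-carbon chain into the shape that can close the ring. The forecaster judged that the chlorine atom on C3 would make that turning dearer. As to the position, the forecaster thought that both new bonds would still be long and the two molecules only slightly deformed, so the saddle point should lie early.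

Now the calculation, starting with geometry. The reacting atoms form a ring of six atoms at the saddle point, in the exo arrangement with the ester carbonyl group s-cis to the C5-C9 double bond, and the path runs in one stage. The optimised saddle point has C2-C9 measuring 2.01 Å at the transition state. On this methylene contact, the forecast of 2.12 Å for C2-C9 is 0.11 Å longer than the calculated value and counts as a hit. The other contact appears as C3-C5 measuring 2.61 Å. The forecast of 2.55 Å for C3-C5 is 0.06 Å shorter than the calculated value and counts as a hit.

For reading the bonding a convention is needed: bond orders are Wiberg bond orders in the IAO basis and charges are IAO charges, at B3LYP-D3(BJ)/def2-SVP. By that measure C2-C9 stands at 51% of its change in bond order at the transition state, and C3-C5 stands at 22% of its change in bond order. The motion across the saddle point belongs to a single imaginary frequency of 533i cm-1, and of the stretching of the two forming bonds in the imaginary mode, C2-C9 makes up 77%. Between the two molecules, partner A has given up 0.11 e of charge at the transition state.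

The energies need their convention too: the level is ωB97M-V/def2-TZVP//B3LYP-D3(BJ)/def2-SVP in the gas phase and the energies are given in free energy (harmonic, 1 M), unless something else is named; a barrier is counted from the separated molecules. Splitting the electronic barrier into its parts, the 23.8 kcal/mol of electronic energy to distort partner A, the 12.7 kcal/mol of electronic energy to distort partner B and the electronic interaction energy of -20.6 kcal/mol between them add up to the barrier of 15.9 kcal/mol in electronic energy above the separated molecules at B3LYP-D3(BJ)/def2-SVP in the gas phase. The ring closure ends at a reaction energy of -31.3 kcal/mol in free energy (harmonic, 1 M) between the separate, relaxed molecules of the two sides at ωB97M-V/def2-TZVP//B3LYP-D3(BJ)/def2-SVP in the gas phase. The climb to the saddle point comes out as a barrier of 37.8 kcal/mol in free energy (harmonic, 1 M) above the separated molecules at ωB97M-V/def2-TZVP//B3LYP-D3(BJ)/def2-SVP in the gas phase. Regarding that height, the blind forecast of 29.0 kcal/mol for the barrier in free energy (harmonic, 1 M) above the separated molecules at ωB97M-V/def2-TZVP//B3LYP-D3(BJ)/def2-SVP in the gas phase lies 8.8 kcal/mol under the calculated value.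

What remains is the place of the saddle point on the path, for which the two forming bonds have made 37% of their change in bond order on average at the transition state. As for that place, the blind forecast that the transition state would be early holds: the transition state is early.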